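A: The bonds to be made and broken can be read off `C[C:7]([C-:5](C#N)[N+:8](C1CC1)=[CH2:2])=[O:3]>>C[C:7]1=[C:5](C#N)[N:8](C2CC2)[CH2:2][O:3]1`. C2-O3 forms, and no bond breaks. N8-C2 drops to a single bond, C7-O3 drops to a single bond, and C5-C7 rises to a double bond.

B: How is this step classed?

A: As drawn, from left to right, this step is a ring closure of an acyl azomethine ylide to a 4-oxazoline.

B: What sits on the reacting atoms?

A: C5 carries the cyano group, and C7 carries the methyl group, with O3 as its carbonyl oxygen. N8 carries the cyclopropyl group, and C2 is a methylene end. The formal plus stands on N8, the formal minus on C5. The ring of the product has five atoms.

B: Then three things are open. How long is the new bond at the saddle point? Do the three bonds that change their order move along with it? And which end gives electrons to the other?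

A: Take the length. The optimised saddle point has a C2-O3 distance of 2.05 Å at the transition state, and the closed ring has a C2-O3 distance of 1.45 Å at the product end of the path.

B: How far along is that in terms of bonding?

A: A word on terms: by bond order is meant the Wiberg bond order in the IAO basis, by charge the IAO charge, at B3LYP-D3(BJ)/def2-SVP. The structure shows a C2-O3 bond order of 0.36 at the transition state, and C2-O3 has covered 33% of the way to its product bond order. The same structure carries a C5-C7 bond order of 1.33, an N8-C2 bond order of 1.45 and a C7-O3 bond order of 1.46.

B: Where does this place the saddle point on the path?

A: The transition state is early, and along the path the bonds change in one stage.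

B: And the electrons? What do the two ends of the new bond carry?

A: For C2 the calculation has a charge of -0.19 e on C2 at the reactant end of the path, then a charge of -0.02 e on C2 at the transition state. For O3 it has a charge of -0.47 e on O3 at the reactant end of the path, then a charge of -0.44 e on O3 at the transition state.

B: How high is the climb, and how does it read from one method to another?

A: Here the level is ωB97X-D/def2-TZVP//B3LYP-D3(BJ)/def2-SVP in the gas phase, energies are told in free energy (harmonic, 1 atm) and a barrier is measured from the minimum at the reactant end of the path, save where something else is named. On that footing, level after level on the same structures (the saddle point and the minima on both sides, from B3LYP-D3(BJ)/def2-SVP), the barrier in free energy (harmonic, 1 atm) above the minimum at the reactant end of the path in the gas phase reads 9.8 kcal/mol at B3LYP-D3(BJ)/def2-SVP, 9.5 kcal/mol at B3LYP/6-31G(d), 9.1 kcal/mol at B3LYP-D3(BJ)/6-31G(d), 10.7 kcal/mol at M06-2X/def2-TZVP and 9.0 kcal/mol at ωB97X-D/def2-TZVP.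

B: What happens once a continuum solvent surrounds the molecule?

A: The barrier, counted from the reactant at its lowest located minimum, moves by 0.2 kcal/mol on the way from the gas phase into the SMD (solvation model based on density) continuum model of acetonitrile, at B3LYP-D3(BJ)/def2-SVP, in electronic energy: the two values count as about the same.

B: Where does the step end?

A: The closed ring lies at a reaction energy that comes to -5.7 kcal/mol between the minima at the two ends of the path, in free energy (harmonic, 1 atm) at ωB97X-D/def2-TZVP//B3LYP-D3(BJ)/def2-SVP in the gas phase.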